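Two bonds have to break in `C[C:4]1=[C:3](c2cccc([N+](=O)[O-])c2)[CH2:2][O:6][S@:5](=O)[CH2:9]1>>C[C:4]([C:3](c1cccc([N+](=O)[O-])c1)=[CH2:2])=[CH2:9].O=[S:5]=[O:6]`: C9-S5 and C2-O6. As drawn, from left to right, this step is a retro-hetero-Diels-Alder loss of sulfur dioxide from a sultine to a diene.

The reactant is a six-membered ring built from C4, C3, C2, O6, S5 and C9, with the carbon-carbon double bond C4-C3 inside it. C2 and C9 are methylene carbons: C2 is joined to the ring oxygen O6, and C9 to the sulfur S5. C4 carries a methyl group. C3 carries a phenyl ring with a nitro group in the meta position, drawn with a formal positive charge on nitrogen and a formal negative charge on one of its oxygens. S5 carries a second oxygen, doubly bonded and outside the ring, and it is drawn as a stereocentre. Breaking C9-S5 and C2-O6 cuts the ring in two places and gives two neutral molecules. The four carbons C9, C4, C3 and C2 make up the chain of the open diene `[CH2:9]=[C:4](C)[C:3](=[CH2:2])c1cccc([N+](=O)[O-])c1`. S5, O6 and the second oxygen make up sulfur dioxide, `O=[S:5]=[O:6]`, which has no stereocentre. In the diene, C9-C4 rises to a double bond and C3-C2 rises to a double bond, while C4-C3 drops to a single bond. In sulfur dioxide, O6-S5 rises to a double bond.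

The two levels differ in how the energy is computed, not in the structures: the geometries are those of B3LYP-D3(BJ)/def2-SVP; by reaction energy is meant the difference between the separate, relaxed molecules of the two sides; the energies are electronic, in the gas phase. This step's reaction energy is 10.0 kcal/mol at B3LYP/def2-SVP and 16.5 kcal/mol at B3LYP-D3(BJ)/def2-SVP; the shift is +6.5 kcal/mol. For this class (326 counted steps), the median shift is +7.7 kcal/mol and eight of ten fall between +6.0 kcal/mol and +8.9 kcal/mol; among those counted, this step lies inside that span. Given a further step of the class, add 7.7 kcal/mol to the value at B3LYP/def2-SVP, and the result estimates that step's reaction energy at B3LYP-D3(BJ)/def2-SVP, allowing 1.7 kcal/mol, as far as that span reaches from the median; that margin is on the change of level alone. This step by the rule: 10.0 kcal/mol plus 7.7 kcal/mol comes to 17.7 kcal/mol, against 16.5 kcal/mol at B3LYP-D3(BJ)/def2-SVP, 1.2 kcal/mol away, inside the margin. The def2-SVP basis is too small for the bonds of oxidised sulfur. On the same geometries the more reliable ωB97M-V/def2-TZVP gives this step a reaction energy of +10.0 kcal/mol.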